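`CC(=O)N1[CH2:7][CH:2]=[C:4](c2ccccn2)[CH2:9]1`

Three bonds have to be made or broken. H7-C7 has to break. C9-H9 has to break. H7-H9 has to form. I write the step out to keep the atoms in front of me: `CC(=O)N1[CH2:7][CH:2]=[C:4](c2ccccn2)[CH2:9]1>>CC(=O)n1[cH:7][cH:2][c:4](-c2ccccn2)[cH:9]1.[H][H]`.

As drawn, from left to right, this step is a loss of dihydrogen from a five-membered ring (a 1,4-elimination across the ring).

Now I read the left side. The ring has five atoms: one nitrogen and four carbons. The nitrogen carries an acetyl group. C7 and C9 are the two ring carbons bonded to that nitrogen. C7 holds H7, C9 holds H9, and each of these carbons has two hydrogens. C2 and C4 sit between them, joined by the one ring double bond. C4 carries a pyridine ring, attached through the carbon next to the pyridine nitrogen.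

Now the right side. The two hydrogens leave as one molecule, `[H][H]`, and the ring that remains is `CC(=O)n1[cH:7][cH:2][c:4](-c2ccccn2)[cH:9]1`. C7-C2 gains double-bond character. C4-C9 gains double-bond character. C2-C4 drops to a single bond. H7 and H9 start on two different carbons and end bonded to each other. My attention stays on those two hydrogens.

Before any number I fix my terms. What follows is electronic energy at B3LYP-D3(BJ)/def2-SVP in the gas phase, with each barrier counted from the minimum at the reactant end of the path, wherever nothing else is named. By bond order is meant the Wiberg bond order in the IAO basis.

I commit to tracking three distances: H7-H9, H7-C7 and C9-H9. Where does the transition state lie? The transition state lies at 37% of the stretch of the path in which the bonds change. I stop there and look at H7-H9, H7-C7 and C9-H9. Once 37% of the stretch of the path in which the bonds change lies behind, the electronic energy at B3LYP-D3(BJ)/def2-SVP in the gas phase has come to 57.9 kcal/mol above the minimum at the reactant end of the path; H7-H9 measures 1.09 Å (bond order 0.41), H7-C7 measures 1.52 Å (0.46), C9-H9 measures 1.50 Å (0.48).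

I write the climb down as a barrier that comes to 57.9 kcal/mol in electronic energy above the minimum at the reactant end of the path at B3LYP-D3(BJ)/def2-SVP in the gas phase. Beside it I put a barrier that comes to 60.6 kcal/mol in electronic energy above the minimum at the reactant end of the path at ωB97M-V/def2-TZVP//B3LYP-D3(BJ)/def2-SVP in the gas phase.

Of the two bonds to carbon, H7-C7 and C9-H9, which has come further at the transition state? H7-C7 and C9-H9 are about equally far along at the transition state. And how far has the change in all three bonds come there? The three forming and breaking bonds have made 46% of their change in bond order at the transition state, on average: by that measure (under 40% early, over 60% late) it is central; where it lies on the way, in per cent of the stretch, is another measure. Do the three bonds change together or one after the other? Along the path H7-C7 and C9-H9 change together, and along the path H7-C7 and H7-H9 change together. Along the path C9-H9 and H7-H9 change together. The path has a single stage.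

Now I move on along the path and watch H7-H9 beside H7-C7 and C9-H9. Once 76% of the stretch of the path in which the bonds change lies behind, the electronic energy at B3LYP-D3(BJ)/def2-SVP in the gas phase has come to 39.6 kcal/mol above the minimum at the reactant end of the path; H7-H9 measures 0.78 Å (bond order 0.86), H7-C7 measures 1.92 Å (0.09), C9-H9 measures 1.90 Å (0.10). The point at 76% of that stretch is not the path's end: its energy stands 25.0 kcal/mol above the minimum at the product end of the path. The step as drawn carries a 14.6 kcal/mol reaction energy in electronic energy between the minima at the two ends of the path at B3LYP-D3(BJ)/def2-SVP in the gas phase.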